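`C[N:2]1C(=O)C=[C:4](O)[CH2:5]1`

Let us start with the bonds. C5-C4 breaks, C5-H5 breaks, and C4-H5 forms. That is the whole list of the bonds that break or form, and we can follow it on the labelled reactant `C[N:2]1C(=O)C=[C:4](O)[CH2:5]1`. There we have a five-membered ring holding N2, a carbonyl carbon, a ring carbon of the double bond, C4 with its hydroxyl group, and the methylene carbon C5. N2 carries a methyl group. H5 sits on C5, and C5 is bonded to both N2 and C4.

Now we open the ring. H5 leaves C5 and arrives on the neighbouring C4, while the link between these two carbons is given up. The chain we are left with is `[H]/[C-:5]=[N+:2](\C)C(=O)/C=[CH:4]/O`: C5 keeps one hydrogen and is drawn with a negative formal charge, N2 with a positive one, and the drawing puts a double bond between them. C4 now carries the former H5 and its hydroxyl group at the end of an open chain. At the saddle point the reacting atoms C4, C5 and H5 form a ring of three atoms.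

What does it cost to reach that point? And how does the answer depend on the level that we ask? Before any energy goes on the board we fix our convention: the level is B3LYP-D3(BJ)/def2-SVP in the gas phase and the energies are given in electronic energy, unless something else is named; a barrier is counted from the minimum at the reactant end of the path.

We keep one set of optimised structures and evaluate them three ways; with the saddle point and the minima on both sides kept as optimised at B3LYP-D3(BJ)/def2-SVP, the barrier in electronic energy above the minimum at the reactant end of the path in the gas phase comes to 87.4 kcal/mol at B3LYP-D3(BJ)/def2-SVP, 87.3 kcal/mol at B3LYP/def2-SVP and 90.6 kcal/mol at M06-2X/def2-TZVP.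

Next we ask where the step ends in energy. With the geometry's own level the calculation gives a reaction energy in electronic energy between the minima at the two ends of the path at B3LYP-D3(BJ)/def2-SVP in the gas phase that comes to 66.5 kcal/mol. Leaving out the dispersion term, we get a reaction energy in electronic energy between the minima at the two ends of the path at B3LYP/def2-SVP//B3LYP-D3(BJ)/def2-SVP in the gas phase that comes to 66.1 kcal/mol. The third level gives a reaction energy in electronic energy between the minima at the two ends of the path at M06-2X/def2-TZVP//B3LYP-D3(BJ)/def2-SVP in the gas phase that comes to 66.1 kcal/mol.

Now the shifts of the barrier, in the same order. As for the dispersion term, at B3LYP-D3(BJ)/def2-SVP, in electronic energy, the D3(BJ) dispersion term moves the barrier, counted from the minimum at the reactant end of the path, by 0.1 kcal/mol, which counts as about the same. As for the third level, in electronic energy in the gas phase, the change from B3LYP-D3(BJ)/def2-SVP to M06-2X/def2-TZVP//B3LYP-D3(BJ)/def2-SVP raises the barrier, counted from the minimum at the reactant end of the path, by 3.2 kcal/mol.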